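Look at the groups on the reacting atoms in `C[N-:5][N+:7]#[C:1]C(F)(F)F.Clc1ccccc1C[C:3]#[CH:2]>>C[n:5]1[n:7][c:1](C(F)(F)F)[cH:2][c:3]1Cc1ccccc1Cl`: you will find a trifluoromethyl group on C1, a methyl group on N5, a methylene group on C3 and one hydrogen on C2. The step drawn here, read from left to right, is a 1,3-dipolar cycloaddition of a nitrile imine to an alkyne.

What is each molecule? In the first partner, `C[N-:5][N+:7]#[C:1]C(F)(F)F`, the three reacting atoms form an open chain: N5 is bonded to N7, and N7 is triply bonded to C1, with the negative formal charge on N5 and the positive one on N7. The second partner, `[CH:2]#[C:3]Cc1ccccc1Cl`, is a terminal alkyne: C2 and C3 share the triple bond, and the methylene group links C3 to a benzene ring that carries a chlorine on the carbon next to the point of attachment.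

Which bonds have to form? There are two: C1-C2 forms, and N5-C3 forms. What is new in the product, `C[n:5]1[n:7][c:1](C(F)(F)F)[cH:2][c:3]1Cc1ccccc1Cl`? It has a five-membered ring of N5, N7, C1, C2 and C3, with its two nitrogens adjacent and no formal charges left. C1-N7 and C2-C3 are now bonds of that ring in place of triple bonds. C2, with its hydrogen, stands between the carbon bearing the trifluoromethyl group and the carbon bearing the methylene group, and the methyl-bearing N5 is now bonded to C3.

On geometries from B3LYP-D3(BJ)/def2-SVP throughout: electronic energies in the gas phase, with barriers from the separated molecules. At B3LYP/def2-SVP this step's barrier is 9.9 kcal/mol, at B3LYP-D3(BJ)/def2-SVP 3.9 kcal/mol: a move by -6.0 kcal/mol. Among the 112 steps of its class computed alike the median move is -6.0 kcal/mol; between -7.6 kcal/mol and -4.8 kcal/mol lie eight of ten: this step lies inside that span. The barrier at B3LYP/def2-SVP with the class's median added came within 1.6 kcal/mol of the barrier at B3LYP-D3(BJ)/def2-SVP in eight of ten or more of these steps: allow for as much on a next step of the class. If nothing is added, this step's barrier at B3LYP/def2-SVP is 6.0 kcal/mol off the one at B3LYP-D3(BJ)/def2-SVP; once the median is added the distance is 0.0 kcal/mol (the sum: 3.9 kcal/mol): within the allowance. This step is not among the 112 steps counted.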